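`CC(C)C[Se:3]C.C[C:4](=[O:5])[O:1][OH:8]`

Start with what you can read off the drawing. Se3 carries two alkyl groups, a methyl group and a branched isobutyl chain. In the partner, C4 carries a methyl group, a double bond to O5 and a single bond to O1. O1 is joined to O8, and O8 bears H8: the peroxide link sits right beside the carbonyl group.

Here is the step as drawn: `CC(C)C[Se:3]C.C[C:4](=[O:5])[O:1][OH:8]>>CC(C)C[Se@@:3](C)=[O:8].C[C:4]([OH:5])=[O:1]`. As drawn, from left to right, this step is an oxidation of a selenide to the selenoxide by a peracid. Which bonds change? Se3-O8 and H8-O5 form, and O8-H8 and O8-O1 break.

What would you guess from the structures alone? From these structures one would expect the soft selenium atom Se3 to attack the electron-poor O8. The forecaster reasoned that the weak peroxide link should make this attack easy, and it guessed a figure for the barrier above the complex of the two partners. The forecaster assumed that H8 would stay on O8 until the peroxide link had essentially broken. It reasoned that only then would O8 stop wanting the proton. So O8-O1 should change earlier and O8-H8 later. The forecaster judged that so exothermic an attack should have an early transition state. It concluded that a proton moving after the transition state would give a path in two stages through its single saddle.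

Now walk along the path with me. Unless something else is named, an energy here is an electronic energy at B3LYP-D3(BJ)/def2-SVP in the gas phase, and a barrier is counted from the complex of the two partners. Bond orders are Wiberg bond orders in the IAO basis.

Look at Se3-O8 and O8-O1. 24% into the stretch of the path in which the bonds change, the electronic energy at B3LYP-D3(BJ)/def2-SVP in the gas phase stands at 8.4 kcal/mol above the complex of the two partners; Se3-O8 is 2.39 Å long (bond order 0.32), H8-O5 is 1.74 Å long (0.11), O8-H8 is 0.99 Å long (0.75), O8-O1 is 1.70 Å long (0.64).

Where does the transition state lie? The transition state comes at 30% of the stretch of the path in which the bonds change. The blind forecast that the transition state would be early holds: the four forming and breaking bonds have made 21% of their change in bond order at the transition state, on average: by that measure (under 40% early, over 60% late) it is early; where it lies on the way, in per cent of the stretch, is another measure.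

How high is the climb? The calculation gives a barrier in electronic energy above the complex of the two partners at ωB97M-V/def2-TZVP//B3LYP-D3(BJ)/def2-SVP in the gas phase that comes to 17.1 kcal/mol. The path's own energies show a barrier in electronic energy above the complex of the two partners at B3LYP-D3(BJ)/def2-SVP in the gas phase that comes to 8.6 kcal/mol. The blind forecast of 9.0 kcal/mol for the barrier in electronic energy above the complex of the two partners at B3LYP-D3(BJ)/def2-SVP in the gas phase was 0.4 kcal/mol too high, which counts as a hit.

Do the bonds change together or one after the other? The blind forecast that the path would run in two stages does not hold: along the path the bonds change in one stage. As for the sequence, the forecast that O8-O1 would change before O8-H8 along the path holds: along the path O8-O1 changes before O8-H8.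

What about the peroxide link itself? O8-O1 reaches half of its change at 38% of the stretch of the path in which the bonds change. And the new bond to selenium? Se3-O8 reaches half of its change at 48% of that stretch. How does H8 pass from one oxygen to the other? Along the path H8-O5 and O8-H8 change together.

Now look at O8-O1 and O8-H8 again. 75% into the stretch of the path in which the bonds change, the electronic energy at B3LYP-D3(BJ)/def2-SVP in the gas phase stands at 1.1 kcal/mol above the complex of the two partners; Se3-O8 is 1.91 Å long (bond order 0.81), H8-O5 is 1.59 Å long (0.21), O8-H8 is 1.05 Å long (0.65), O8-O1 is 2.19 Å long (0.16). At 75% of that stretch the path is not yet at its end: the energy there lies 43.0 kcal/mol above the minimum at the product end of the path. Across the whole step the calculation finds a reaction energy in electronic energy between the minima at the two ends of the path at B3LYP-D3(BJ)/def2-SVP in the gas phase that comes to -41.9 kcal/mol.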